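Study notes on a single step, drawn as `CC(C)(C)[C:1]#[N+:9][CH2-:2].C/[CH:3]=[CH:5]\C=O>>CC(C)(C)[C:1]1=[N:9][CH2:2][C@@H:3](C)[C@H:5]1C=O`.

On seeing the structures, the forecaster thought that the negatively charged methylene end C2 would be the most nucleophilic site. The nitrilium carbon C1 would be less available behind its tert-butyl group, and it should behave more like an electrophilic centre. The aldehyde group should draw electron density out of the double bond, and that would make C3 the electrophilic carbon and leave C5 to finish the ring. The forecaster concluded that C2 approaching C3 would be the dominant interaction. It reasoned that the tert-butyl group on C1 and the aldehyde group on C5 would keep the alkene away from that end. The C1-C5 contact should therefore stay open at the transition state, while C2-C3 should already be a partial bond. The forecaster reasoned that a highly reactive dipole meeting this alkene would face a low barrier from the complex the two molecules form. A low barrier, long new bonds and slightly distorted molecules should then place the transition state early.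

The step drawn here, read from left to right, is a 1,3-dipolar cycloaddition of a nitrile ylide to an alkene.

Partner A is `[CH2-:2][N+:9]#[C:1]C(C)(C)C`, which bears C1, C2 and N9, and partner B is `C/[CH:3]=[CH:5]\C=O`, which bears C3 and C5. Reading the drawing: C1 carries the tert-butyl group, C3 the methyl group and C5 the aldehyde group. Two bonds form, C1-C5 and C2-C3, while C5-C3 drops to a single bond and C1-N9 drops from a triple to a double bond. The product is drawn as a five-membered ring that holds one nitrogen atom. The transition state here has the aldehyde carbonyl group s-trans to the reacting C5-C3 double bond.

Now the energy of the step. Unless something else is named, an energy here is an electronic energy at ωB97M-V/def2-TZVP on geometries from B3LYP-D3(BJ)/def2-SVP in the gas phase and a barrier is counted from the complex of the two partners. The path has a single stage. The climb along it comes out as a 5.7 kcal/mol barrier at ωB97M-V/def2-TZVP//B3LYP-D3(BJ)/def2-SVP in the gas phase, in electronic energy, above the complex of the two partners. The blind forecast of 8.5 kcal/mol for the barrier in electronic energy above the complex of the two partners at ωB97M-V/def2-TZVP//B3LYP-D3(BJ)/def2-SVP in the gas phase proved 2.8 kcal/mol too high. The whole step carries a -66.6 kcal/mol reaction energy at ωB97M-V/def2-TZVP//B3LYP-D3(BJ)/def2-SVP in the gas phase, in electronic energy, between the minima at the two ends of the path.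

Geometry next: the saddle point has a single imaginary frequency of 258i cm-1. At the end bearing the tert-butyl group, the optimised structure has C1-C5 measuring 2.60 Å at the transition state. The forecast of 2.75 Å for C1-C5 proved 0.15 Å too long, which counts as a hit. At the methylene end, the computed structure has C2-C3 measuring 2.40 Å. The forecast of 2.20 Å for C2-C3 proved 0.20 Å too short. Now the motion that carries the system across the saddle point. Of the stretching of the two forming bonds in the imaginary mode, C2-C3 makes up 86%.

Turning to the frontier orbitals, partner A has the HOMO of partner A at -5.3 eV at B3LYP-D3(BJ)/def2-SVP and the LUMO of partner A at -0.2 eV at B3LYP-D3(BJ)/def2-SVP. Partner B has the HOMO of partner B at -6.9 eV at B3LYP-D3(BJ)/def2-SVP and the LUMO of partner B at -1.7 eV at B3LYP-D3(BJ)/def2-SVP. Pairing them across the two molecules: the gap from the HOMO of partner A to the LUMO of partner B at B3LYP-D3(BJ)/def2-SVP, 3.6 eV, is smaller than the gap from the HOMO of partner B to the LUMO of partner A at B3LYP-D3(BJ)/def2-SVP, 6.7 eV.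

Charge comes next, and here charges are IAO charges and bond orders are Wiberg bond orders in the IAO basis, at B3LYP-D3(BJ)/def2-SVP. Partner A has given up 0.21 e of charge at the transition state, and partner B has taken up 0.21 e of charge at the transition state.

Reshaping the two molecules costs energy: the electronic distortion energy of partner A at B3LYP-D3(BJ)/def2-SVP in the gas phase, 10.4 kcal/mol, is larger than that of partner B, 4.7 kcal/mol. Against that cost stands an electronic interaction energy of -19.7 kcal/mol between the two distorted partners at the transition state at B3LYP-D3(BJ)/def2-SVP in the gas phase.

That leaves the bonds themselves. The two forming bonds carry a C1-C5 bond order of 0.13 at the transition state and a C2-C3 bond order of 0.27. Two bonds already present in the drawing stand at a C5-C3 bond order of 1.59 and a C2-N9 bond order of 1.39. The calculation also has a synchronicity of 0.67 at the transition state. On the distance covered, C1-C5 has covered 13% of the way to its product bond order at the transition state, and C2-C3 has covered 26% of the way to its product bond order. On average the two forming bonds stand at 20% of their change in bond order. The blind forecast that the transition state would be early holds: the saddle point is early.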